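In `C[C:7](O)([C:4](=O)O)[C:3](CO)=[O:9]>>C/[C:7](O)=[C:3](/CO)[O:9][C:4](=O)O`, C4-O9 forms and C7-C4 breaks. A class means here the same pattern of bonds that form, break or change their order, between the same elements; its members are steps of two public data sets, computed anew.

Reactant first: an open-chain keto acid. C7 is a quaternary carbon with four different groups on it: a methyl group, a hydroxyl group, the carboxylic acid carbon C4 and the ketone carbon C3. C3 carries the carbonyl oxygen O9 and a hydroxymethyl group. C4 carries its own carbonyl oxygen and its own hydroxyl group. C4 and O9 have no bond between them as drawn: the path from one to the other runs through C7 and C3, two atoms in between.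

The drawing is an isomerisation. The whole carboxyl group changes its point of attachment, from carbon C7 to oxygen O9. C7-C3 rises to a double bond and C3-O9 drops to a single bond. Those four bonds are all that change. No hydrogen changes its atom, and the hydroxyl groups on C7, on C4 and on the hydroxymethyl carbon stay where they are drawn. At the saddle point the reacting atoms C4, C7, C3 and O9 form a ring of four atoms.

The product is an open-chain enol ester of carbonic acid. C7 now bears the methyl group and the hydroxyl group on its double bond to C3. C3 bears the hydroxymethyl group and the ester oxygen O9. C4 now has three oxygens on it: O9, its carbonyl oxygen and its hydroxyl oxygen.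

Electronic energies in the gas phase, barriers from the minimum at the reactant end of the path; both levels on geometries from B3LYP-D3(BJ)/def2-SVP.

Between M06-2X/def2-TZVP and ωB97M-V/def2-TZVP this step's barrier moves by -0.6 kcal/mol: from 74.5 kcal/mol to 73.9 kcal/mol.

In its class, 241 steps computed alike, the same change comes to -0.4 kcal/mol in the median and to between -1.3 kcal/mol and +0.7 kcal/mol in eight of ten: this step lies inside that span.

Between M06-2X/def2-TZVP and ωB97M-V/def2-TZVP the class's median move is small, -0.4 kcal/mol: on a next step of this class computed alike it is the allowance that counts: 1.1 kcal/mol around the barrier at M06-2X/def2-TZVP with the median added, as in eight of ten or more of these steps.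

On this step itself 74.5 kcal/mol with the median added gives 74.1 kcal/mol, 0.2 kcal/mol from the 73.9 kcal/mol at ωB97M-V/def2-TZVP: within that allowance; without the median added the miss is 0.6 kcal/mol; this step is one of the 241 steps counted.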